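`C[SiH2:8][CH2:3]/[CH:5]=[CH:7]/C1CCC1>>C[SiH2:8][C@@H:7](C1CCC1)[CH:5]=[CH2:3]`

`C[SiH2:8][CH2:3]/[CH:5]=[CH:7]/c1ccc(F)cc1>>C[SiH2:8][C@H:7](c1ccc(F)cc1)[CH:5]=[CH2:3]`

Each of the two reactions drawn here, read from left to right, is a 1,3-silyl shift of an allylsilane.

Both reactions start from an allylsilane in which the silicon atom Si8 carries a methyl group and two hydrogens and is bonded to the methylene carbon C3; C3 is bonded to C5, and C5 is joined to C7 by a double bond. In both, the Si8-C7 bond forms and the Si8-C3 bond breaks. C5-C7 drops to a single bond, and C3-C5 rises to a double bond. One group is changed from one member to the other, and it stands directly on C7, an atom that acquires a bond in the reaction. In the cyclobutyl member, C7 bears a cyclobutyl group, attached through one ring carbon. In the 4-fluorophenyl member, C7 bears a 4-fluorophenyl group, also attached through one ring carbon, with the fluorine on the ring carbon opposite that point of attachment. Each product is a silane in which C7 holds one hydrogen, Si8, the member's group and a vinyl group made up of C5 and C3, with C3 as its terminal methylene. C7 is a stereocentre in both products as drawn, and Si8 retains its methyl group and two hydrogens.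

Both kinds of energy are asked on one set of geometries, optimised at B3LYP-D3(BJ)/def2-SVP, with the harmonic frequencies from there; no lower barrier is named where the two lie within 1.0 kcal/mol; all barriers here come from one level, B3LYP-D3(BJ)/def2-SVP, in the gas phase; both members' barriers are counted from the reactant at its lowest located minimum; to get the zero-point-corrected energy, the harmonic vibrations' zero-point energy is added to the electronic energy.

The cyclobutyl member comes to a barrier of 52.2 kcal/mol in electronic energy, the 4-fluorophenyl member to one of 47.9 kcal/mol, a gap of 4.3 kcal/mol with the 4-fluorophenyl member as the lower.

The barriers in the zero-point-corrected energy are 51.0 kcal/mol for the cyclobutyl member and 46.7 kcal/mol for the 4-fluorophenyl member; between the two lies a gap of 4.3 kcal/mol, the 4-fluorophenyl member being the lower.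

Between electronic energy and the zero-point-corrected energy the two barriers move by -1.2 kcal/mol (the cyclobutyl member) and -1.2 kcal/mol (the 4-fluorophenyl member): taken as the 4-fluorophenyl member's barrier less the cyclobutyl member's, the gap is -4.3 kcal/mol before the change and after, no move to the tenth.

With 245 pairs of 186 reactions of this class counted, a gap moves by 0.1 kcal/mol in the median where a barrier moves by 1.0 kcal/mol (sizes alone), and by 0.2 kcal/mol or less in eight pairs of ten; 158 of the pairs have a gap that is called in electronic energy: in the zero-point-corrected energy the order is kept in 152 of these, turned round in none and too close to call in 6; the count holds this pair too.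

When a further pair of the class is taken up, the gap in electronic energy carries over to the zero-point-corrected energy as it is, within 0.2 kcal/mol in eight cases of ten; against a gap's 0.1 kcal/mol, a barrier's own median move is 1.0 kcal/mol: twice as much or more; the 0.2 kcal/mol comes from the spread of the gaps' moves and holds nothing of the error of the harmonic treatment.

With 0.0 kcal/mol, the move of this pair's gap lies within the 0.2 kcal/mol that eight of ten keep; and the order stands: the lower barrier is the 4-fluorophenyl member's in electronic energy and in the zero-point-corrected energy.

How often such an estimate holds was counted on some computed cases of the class; for further cases it may hold less often.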